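`CCC[C@H:5]([CH:3]=[CH2:7])[N+:4](C)(C)[O-:1]`

C7-O1 and C5-N4 are the bonds at stake in the reaction `CCC[C@H:5]([CH:3]=[CH2:7])[N+:4](C)(C)[O-:1]>>CCC/[CH:5]=[CH:3]\[CH2:7][O:1][N:4](C)C`.

The step drawn here, read from left to right, is a [2,3]-Meisenheimer rearrangement of an allylic amine oxide.

The reactant is a tertiary amine oxide, with a formal positive charge on N4 and a formal negative charge on O1. C5 is its stereocentre, of R configuration as drawn, and it bears a propyl chain, a hydrogen, N4 and a vinyl group whose inner carbon is C3 and whose terminal methylene carbon is C7. The product is an open-chain alkoxyamine and an isomer of the reactant, with no formal charges: N4 is a neutral amine nitrogen, and O1 links it to an alkenyl chain through C7. The new bond C7-O1 joins the oxygen to the terminal carbon of the vinyl group. C5-N4 breaks, and the nitrogen is gone from the stereocentre. C3-C5 rises to a double bond, and C7-C3 drops to a single bond. The new double bond is drawn cis, with the propyl chain on C5 and C7 on C3 on the same side. C5 is an alkene carbon in the product and carries no configuration of its own.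

Both reaction energies are differences between the reactant and the product, each at its lowest located minimum, product side less reactant side; everything here is at B3LYP-D3(BJ)/def2-SVP in the gas phase, the geometries and harmonic frequencies too; throughout this class one molecule becomes another. For this step the calculation gives a reaction energy of -16.0 kcal/mol in electronic energy and of -16.1 kcal/mol with zero-point energy: its correction is -0.1 kcal/mol. The correction is a change in zero-point energy, the energy that every vibration keeps even at absolute zero: as many molecules leave as entered, and what changes is how stiff the vibrations are. Across all classes, over 17,607 computed steps in which one molecule becomes another (none larger than 26 non-hydrogen atoms), the corrections have their median at 0.0 kcal/mol; -0.9 kcal/mol to +1.9 kcal/mol holds four in five; without a class to go by, the rule by the count of molecules gives the estimate: the electronic reaction energy itself, with a margin of 1.9 kcal/mol. In this class by itself 91 steps are counted: a median correction of -0.6 kcal/mol, with four in five from -1.0 kcal/mol to -0.1 kcal/mol; the step told here stands at the upper end of that range. On a further step of the class the estimate of the reaction energy with zero-point energy is its electronic reaction energy less 0.6 kcal/mol, with a margin of 0.5 kcal/mol, and at least four in five of the counted corrections lie that near the median; what the margin covers is the correction's spread, not the error of a reaction energy; a class whose margin is over half of its median (0.5 kcal/mol on 0.6 kcal/mol) settles the correction's sign in four cases of five and leaves its size between -1.0 kcal/mol and -0.1 kcal/mol: the sign carries over, the amount does not. Here the rule by the count of molecules leaves -16.0 kcal/mol as it stands, and the calculation gives -16.1 kcal/mol: a gap of 0.1 kcal/mol, inside that rule's margin of 1.9 kcal/mol. The class's rule, worked likewise: -16.0 kcal/mol less 0.6 kcal/mol gives -16.6 kcal/mol, and that lies 0.5 kcal/mol from the computed -16.1 kcal/mol, inside the class's margin of 0.5 kcal/mol; on this step the rule by the count of molecules is the closer of the two.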